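Read the step as drawn: `O=C(OC)[C@@H]1CCCN1C([C:9](=[CH2:6])NC(=O)c1ncccc1)=O.C1C[CH:5]CCC1>>n1c(C(=O)N[C:9](C(N2CCC[C@H]2C(OC)=O)=O)[CH2:6][CH:5]2CCCCC2)cccc1`. C6 is a methylene end with two hydrogens, and its double bond runs to C9. C9 carries two groups besides: an amide nitrogen bearing one hydrogen and a carbonyl group attached to a pyridine ring, and the carbonyl carbon of a second amide. The nitrogen of that second amide lies in a five-membered ring, and the ring bears a methyl ester group. On the other partner, C5 is the ring carbon of the cyclohexyl radical, with one hydrogen and two carbon neighbours. In kind, the step is an attack of a carbon radical on the methylene end of an alkene that bears a carbonyl group. In the product C6-C5 is a new bond, C6-C9 becomes single, and C9 carries the unpaired electron.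

How high is the barrier of this step? Which kind of energy does a quoted number belong to, and which zero does it stand on?

Throughout, the measure is gas-phase electronic energy, from the isolated molecules, if nothing else is said. OrbMol v2 (a neural network potential) produced the coordinates and energies. Forming C6-C5 meets a barrier of 2.2 kcal/mol in electronic energy above the separated molecules. A single initial conformer stands behind the barrier.

Next comes the kind of energy. The treatment of low modes after Grimme places each vibration's entropy between that of a harmonic oscillator and that of a free rotor, the softer the vibration, the closer to the rotor, while zero-point energy and enthalpy stay harmonic. The same saddle point carries a barrier of 16.9 kcal/mol in free energy (1 atm, 298 K, low modes treated after Grimme) above the separate molecules. The barrier counted from the separated molecules grows by 14.7 kcal/mol once free energy is used instead of electronic energy.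

Where does the count begin for two partners? Two candidates exist: the molecules apart, or the pair bound in one minimum. The second carries a barrier of 10.9 kcal/mol in electronic energy above the complex of both partners. Counting from the complex of both partners instead of the separate molecules puts 8.7 kcal/mol on the electronic barrier. The matching free-energy figure is a barrier of 11.8 kcal/mol in free energy above the complex of the two partners.

What remains is where the step leads. This step has a reaction energy of -27.7 kcal/mol in electronic energy between the two end minima (counted from the reactants' complex, not from the separate molecules). The potential mimics ωB97M-V with def2-TZVPD. To agree with DFT on steps of this kind, the energy of the separated reactants was raised by four tenths of a kcal/mol.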